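`COC(=O)[C@@:6]12C=[C:10](C(=O)N(C)C)[C@@H:9]([N:2]=[N:1]1)[N:7]=[N:4]2`

C6-N4 and N7-C9: are these bonds made or broken? Here is the reaction as drawn: `COC(=O)[C@@:6]12C=[C:10](C(=O)N(C)C)[C@@H:9]([N:2]=[N:1]1)[N:7]=[N:4]2>>COC(=O)[c:6]1c[c:10](C(=O)N(C)C)[cH:9][n:2][n:1]1.[N:7]#[N:4]`. The step drawn here, read from left to right, is a retro-Diels-Alder loss of dinitrogen from the bicyclic adduct of an azine and an alkyne.

What stands on the left? One bicyclic molecule, whose bridgehead carbons C6 and C9 are joined by three bridges of two atoms each. One bridge is the pair N1 and N2, drawn with a double bond between them. A second is the pair N4 and N7, also drawn with a double bond. The third is a pair of carbons with a double bond, and C10 is its member on the side of C9.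

What stands on the right? Two molecules. The smaller is dinitrogen, with a triple bond between its two atoms. The larger is a pyridazine, a six-membered ring with two adjacent nitrogens and all its ring bonds drawn alike.

Which bonds are gone? C6-N4 breaks, and N7-C9 breaks. Which are new? Between atoms that were unbonded on the left, none: every bond on the right joins a pair already bonded there. N4-N7 rises to a triple bond. C6-N1 and C9-N2, drawn single on the left, gain double-bond character, and C9-C10 gains it as well. N2-N1, drawn double on the left, becomes one of the ring bonds drawn alike.

What sits at the reacting atoms? C6 carries the methyl ester group, C9 a hydrogen, and C10 the dimethylamide group. No atom bears a formal charge on either side.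

Each reaction energy is the difference between the separate, relaxed molecules of the two sides: what the product side has, less what the reactant side has; the class is one in which one molecule becomes two; the geometries, the harmonic frequencies and the energies all come from one level, B3LYP-D3(BJ)/def2-SVP in the gas phase. This step's reaction energy: -59.8 kcal/mol in electronic energy, -61.8 kcal/mol with zero-point energy; the correction is -2.0 kcal/mol. Zero-point energy is what vibrations hold even at absolute zero, and the correction is its change from the reactant side to the product side; where one molecule splits, some of its vibrations turn into translation and rotation of the two parts, which takes from the product side's zero-point energy. Taking every class together, over 8,900 computed steps in which one molecule becomes two, none larger than 27 non-hydrogen atoms, -3.7 kcal/mol is the median correction, and from -5.0 kcal/mol to -2.4 kcal/mol lie four in five; where no class is known, the rule by the count of molecules serves: take 3.7 kcal/mol off the electronic reaction energy and keep a margin of 1.3 kcal/mol. The 54 steps counted for this class have their median correction at -2.4 kcal/mol, and four in five of the corrections lie between -2.5 kcal/mol and -2.2 kcal/mol; this step lies over that range. For a further step of the class: take 2.4 kcal/mol off its electronic reaction energy to obtain the one with zero-point energy; margin 0.2 kcal/mol (how far that range reaches from its median: at least four in five of the counted steps stay within that margin); such a margin covers the correction alone and says nothing of how accurate either reaction energy is. This step by the count of molecules: -63.5 kcal/mol, against -61.8 kcal/mol from the calculation, a gap of 1.7 kcal/mol, outside the count's margin of 1.3 kcal/mol. The class's rule yields -59.8 kcal/mol less 2.4 kcal/mol, that is -62.2 kcal/mol, and leaves 0.4 kcal/mol to the computed -61.8 kcal/mol: outside the class's margin of 0.2 kcal/mol; on this step the class's rule is the closer of the two.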